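Exam question: how high is the barrier of this step at each of four levels of theory, when all four use the same optimised structures?

The alkene `C/[CH:2]=[CH:7]\Br` carries a methyl group on C2 and a bromine atom on C7, and a double bond joins these two carbons. In the peracid `Fc1cc(F)cc([C:6](=[O:9])[O:4][OH:5])c1`, the end oxygen O5 holds H5 and is bonded to O4. O4 sits on the carbonyl carbon C6, which has its double bond to O9 and stands on a benzene ring with two fluorine atoms.

The drawn step is `C/[CH:2]=[CH:7]\Br.Fc1cc(F)cc([C:6](=[O:9])[O:4][OH:5])c1>>C[C@@H:2]1[C@H:7](Br)[O:5]1.Fc1cc(F)cc([C:6]([OH:9])=[O:4])c1`.

The step drawn here, read from left to right, is an epoxidation of an alkene by a peracid (the Prilezhaev reaction).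

Comparing the two sides of the arrow, C2-O5 forms, C7-O5 forms, O5-O4 breaks, O5-H5 breaks and H5-O9 forms. C2-C7 drops to a single bond, O4-C6 rises to a double bond and C6-O9 drops to a single bond. The product `C[C@H:2]1[O:5][C@H:7]1Br` holds a three-membered ring of C2, C7 and O5, and `O=C(O)c1cc(F)cc(F)c1` is the carboxylic acid.

The saddle point and the minima on both sides were optimised at B3LYP-D3(BJ)/def2-SVP, and each other level is a single point on those structures. How high does the saddle point lie at each level? What reaction energy goes with each? By how much does each barrier differ from the one at the level of the optimisation?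

Throughout, energies are given in electronic energy at B3LYP-D3(BJ)/def2-SVP in the gas phase, unless something else is named, and a barrier is counted from the separated molecules. The step has a barrier above the separated molecules, in electronic energy at B3LYP-D3(BJ)/def2-SVP in the gas phase that comes to 12.8 kcal/mol. The first single point brings a barrier above the separated molecules, in electronic energy at PBE0-D3(BJ)/def2-SVP//B3LYP-D3(BJ)/def2-SVP in the gas phase that comes to 16.5 kcal/mol. The second yields a barrier above the separated molecules, in electronic energy at M06-2X/6-31G(d)//B3LYP-D3(BJ)/def2-SVP in the gas phase that comes to 26.6 kcal/mol. The third returns a barrier above the separated molecules, in electronic energy at ωB97X-D/def2-TZVP//B3LYP-D3(BJ)/def2-SVP in the gas phase that comes to 24.5 kcal/mol.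

Now the reaction energies. The step carries a -49.9 kcal/mol reaction energy between the separate, relaxed molecules of the two sides, in electronic energy at B3LYP-D3(BJ)/def2-SVP in the gas phase. The first single point brings a -54.8 kcal/mol reaction energy between the separate, relaxed molecules of the two sides, in electronic energy at PBE0-D3(BJ)/def2-SVP//B3LYP-D3(BJ)/def2-SVP in the gas phase. The second yields a -55.5 kcal/mol reaction energy between the separate, relaxed molecules of the two sides, in electronic energy at M06-2X/6-31G(d)//B3LYP-D3(BJ)/def2-SVP in the gas phase. The third returns a -52.5 kcal/mol reaction energy between the separate, relaxed molecules of the two sides, in electronic energy at ωB97X-D/def2-TZVP//B3LYP-D3(BJ)/def2-SVP in the gas phase.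

That leaves the shifts, taken in the same sequence. Set against B3LYP-D3(BJ)/def2-SVP, PBE0-D3(BJ)/def2-SVP//B3LYP-D3(BJ)/def2-SVP raises the barrier, counted from the separated molecules, by 3.7 kcal/mol, both in electronic energy in the gas phase. For the second single point, set against B3LYP-D3(BJ)/def2-SVP, M06-2X/6-31G(d)//B3LYP-D3(BJ)/def2-SVP raises the barrier, counted from the separated molecules, by 13.8 kcal/mol, both in electronic energy in the gas phase. For the third, set against B3LYP-D3(BJ)/def2-SVP, ωB97X-D/def2-TZVP//B3LYP-D3(BJ)/def2-SVP raises the barrier, counted from the separated molecules, by 11.7 kcal/mol, both in electronic energy in the gas phase.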